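I start with what is drawn. One partner is `CC[c:4]1[cH:2][cH:3][cH:8]o1`, a five-membered ring with one oxygen. C4 carries the ethyl group and sits next to the ring oxygen. C8 sits on the other side of that oxygen and carries only hydrogen. C2 and C3 lie between them. The other partner is `N#C/[CH:5]=[CH:1]/C#N`. Its carbons C5 and C1 are joined by a double bond, and each carries one cyano group, on opposite sides.

Now the bonds. C4-C5 forms. C8-C1 forms. C4-C2 drops to a single bond, and C3-C8 drops to a single bond. C2-C3 rises to a double bond. C5-C1 drops to a single bond. The reacting atoms close a ring of six atoms, and the oxygen ends up as a bridge in `CC[C@@]12C=C[C@@H](O1)[C@H](C#N)[C@H]2C#N`.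

How high is the climb? The forecaster reasoned that the ring of the first partner would pay a stabilization penalty on being broken up. It thought that the two cyano groups would give a good electronic match with that ring and would keep the barrier accessible. The forecaster judged that the ethyl group should change the barrier only slightly. For the reaction energy the forecaster argued that trading two pi bonds for two sigma bonds should release energy, but that the lost ring stabilization and the bridged skeleton would take back a large part.

I fix my convention: unless something else is named, an energy here is an electronic energy at ωB97M-V/def2-TZVP on geometries from B3LYP-D3(BJ)/def2-SVP in the gas phase, and a barrier is counted from the separated molecules. The saddle point then stands at a 12.7 kcal/mol barrier in electronic energy above the separated molecules at ωB97M-V/def2-TZVP//B3LYP-D3(BJ)/def2-SVP in the gas phase. On the height, the blind forecast of 17.0 kcal/mol for the barrier in electronic energy above the separated molecules at ωB97M-V/def2-TZVP//B3LYP-D3(BJ)/def2-SVP in the gas phase lies 4.3 kcal/mol over the calculated value. The product side comes next, with a reaction energy in electronic energy between the separate, relaxed molecules of the two sides at ωB97M-V/def2-TZVP//B3LYP-D3(BJ)/def2-SVP in the gas phase that comes to -16.8 kcal/mol. The blind forecast of -14.0 kcal/mol for the reaction energy in electronic energy between the separate, relaxed molecules of the two sides at ωB97M-V/def2-TZVP//B3LYP-D3(BJ)/def2-SVP in the gas phase lies 2.8 kcal/mol over the calculated value.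

I change the starting point. The two partners form a complex, and from there I find a 19.3 kcal/mol barrier in electronic energy above the complex of the two partners at ωB97M-V/def2-TZVP//B3LYP-D3(BJ)/def2-SVP in the gas phase. At the geometry's own level, counted from the complex of the two partners the barrier in electronic energy at B3LYP-D3(BJ)/def2-SVP in the gas phase is 8.8 kcal/mol higher than counted from the separated molecules. The depth of the complex is no sharp number here: in a double-zeta basis close partners borrow each other's basis functions, and that lowers both the complex and the transition state by a few kcal/mol against the separated molecules.

I keep the geometries and change the level. Side by side, on the geometries optimised at B3LYP-D3(BJ)/def2-SVP, the saddle point's and those of the minima on both sides, the barrier in electronic energy above the separated molecules in the gas phase comes to 10.8 kcal/mol at B3LYP-D3(BJ)/def2-SVP, 9.8 kcal/mol at M06-2X/6-31G(d), 6.4 kcal/mol at PBE0-D3(BJ)/def2-SVP, 13.1 kcal/mol at ωB97X-D/6-311+G(d,p) and 12.7 kcal/mol at ωB97M-V/def2-TZVP. I take the shifts one at a time. To begin, in electronic energy in the gas phase, the change from B3LYP-D3(BJ)/def2-SVP to M06-2X/6-31G(d)//B3LYP-D3(BJ)/def2-SVP moves the barrier, counted from the separated molecules, by 1.0 kcal/mol, which counts as about the same. Next, in electronic energy in the gas phase, the change from B3LYP-D3(BJ)/def2-SVP to PBE0-D3(BJ)/def2-SVP//B3LYP-D3(BJ)/def2-SVP lowers the barrier, counted from the separated molecules, by 4.4 kcal/mol. Finally, in electronic energy in the gas phase, the change from B3LYP-D3(BJ)/def2-SVP to ωB97X-D/6-311+G(d,p)//B3LYP-D3(BJ)/def2-SVP raises the barrier, counted from the separated molecules, by 2.3 kcal/mol.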